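`C/[C:1](N)=[N:8]/O[C:3](O)=[O:2]`

Two bonds have to be made in this ring closure: C3-N8 forms and C1-O2 forms. In the same step C3-O2 drops to a single bond and C1-N8 drops to a single bond. The reacting atoms C1, N8, C3 and O2 form a ring of four atoms at the transition state. The reaction of the hydroxy member is `C/[C:1](N)=[N:8]/O[C:3](O)=[O:2]>>C[C:1]1(N)[O:2][C:3]2(O)O[N:8]21`, and it starts from `C/[C:1](N)=[N:8]/O[C:3](=[O:2])O`. The hydrogen member starts from `C/[C:1](N)=[N:8]/O[CH:3]=[O:2]` and ends at `C[C@:1]1(N)[O:2][C@H:3]2O[N:8]21`. The one change lies in the group on C3, which is a hydroxy group in one case and a hydrogen atom in the other. C3 is itself a reacting atom: it receives the new bond to N8 and carries the carbonyl oxygen O2 that has to reach C1. Everything else in the two skeletons is drawn alike, including the methyl and amino groups on C1.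

What does this exchange do to the barrier? Which of the two new bonds responds to it at the transition state, the one at C3 or the one at the remote C1? Where does the step end in energy? For the energies a convention is needed: unless something else is named, an energy here is an electronic energy at ωB97M-V/def2-TZVP on geometries from B3LYP-D3(BJ)/def2-SVP in the gas phase, and a barrier is counted from the minimum at the reactant end of the path. In the calculation, from the hydrogen member to the hydroxy member the barrier in electronic energy above the minimum at the reactant end of the path at ωB97M-V/def2-TZVP//B3LYP-D3(BJ)/def2-SVP in the gas phase goes up by 4.7 kcal/mol, from 51.7 kcal/mol to 56.4 kcal/mol.

The transition states come next, and for them bond orders are Wiberg bond orders in the IAO basis, at B3LYP-D3(BJ)/def2-SVP. The varied group stands on C3. The bond to ask about at the outset is C3-N8, and how its progress stands against that of C1-O2 within each member. For the hydroxy case, at the transition state of the hydroxy member, C3-N8 is further along than C1-O2. In its partner, C3-N8 is further along than C1-O2 at the transition state of the hydrogen member. The optimised saddle point of the hydroxy member shows C3-N8 at 1.48 Å and C1-O2 at 1.96 Å at the transition state of the hydroxy member. Set side by side, the two members are about the same in the C3-N8 distance and the mean share of their change in bond order that the two forming bonds have made, all at the transition state. The other new bond joins O2, the oxygen bound to C3, with C1. For its length the computed structures say that C1-O2 at the transition state of the hydrogen member, 2.02 Å, is longer than that bond at the transition state of the hydroxy member, 1.96 Å. How evenly do the four bonds change? On this measure, the synchronicity at the transition state of the hydrogen member, 0.61, is smaller than that at the transition state of the hydroxy member, 0.67. As for the place of the saddle point along the path, the transition state is late in both members. The remaining question concerns the bicyclic products, each of which holds a three-membered ring fused to a four-membered ring. For the end of the step, the reaction energy in electronic energy between the minima at the two ends of the path at ωB97M-V/def2-TZVP//B3LYP-D3(BJ)/def2-SVP in the gas phase for the hydrogen member, 40.8 kcal/mol, is lower than that for the hydroxy member, 48.1 kcal/mol.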